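`[CoH:4]<-1(<-[CH:5](C(C)(OC[C@H](O)CNC(C)(C)C)C)=[CH2:3]1)(<-[C-]#[O+])(<-[P:6](c1ccccc1)(C)C)<-[C-:2]#[O+]`

Hydride H4 and the side-on alkene C5-C3 sit on cobalt Co4, and we put the whole step on the board: `[CoH:4]<-1(<-[CH:5](C(C)(OC[C@H](O)CNC(C)(C)C)C)=[CH2:3]1)(<-[C-]#[O+])(<-[P:6](c1ccccc1)(C)C)<-[C-:2]#[O+]>>[Co:4]([C@H:5](C(C)(C)OC[C@@H](CNC(C)(C)C)O)[CH3:3])(<-[C-]#[O+])(<-[P:6](C)(c1ccccc1)C)<-[C-:2]#[O+]`. In the starting complex Co4 holds dimethylphenylphosphine and two carbon monoxide ligands. C5 carries a fully substituted carbon with two methyl groups and an ether chain that ends in an amino alcohol with a tert-butyl group. In kind, the step is an insertion of an alkene into a cobalt-hydrogen bond that gives the branched alkyl. C3-H4 forms, and Co4-H4 and Co4-C3 pass into an agostic contact. A neural network potential named OrbMol v2 produced the structures and energies; OrbMol v2 was fitted to ωB97M-V/def2-TZVPD, and a small network taught at this level on similar steps corrected geometries and energies alike. The complex was taken as a singlet at all three points. One arrangement of the ligands was computed, and no other reactive group of the molecule was tried.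

The forecaster had the drawing, the kind of step, the method and a note on the starting form, and no number. The forecaster reasoned that the carbon monoxides left the metal fairly electron-poor and kept H4 mobile, while the donating phosphine strengthened that bond a little and added some crowding. It judged migration from this complex normally easy, with an agostic contact from the new methyl group soon filling the vacant site. It reasoned that the alkene first had to turn into line with Co4-H4, at a cost in back-donation that carried into the saddle point. It expected H4 to go to the unhindered end C3, leaving the metal on C5 and pressing the branched alkyl and its bulky neighbour against the phosphine and the carbonyls. It also judged that the flexible amino alcohol tail might have settled into stabilising contacts at the start that were partly strained at the transition state. The forecaster therefore expected a moderate barrier, above the value for a simple alkene, with a step near thermoneutral, the metal-hydrogen bond still largely intact and the transfer fairly early and hydride-like.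

How high is the climb? Barriers count from the first minimum, in gas-phase electronic energy. We find an 11.7 kcal/mol barrier. One initial conformer underlies the barrier. The guess of 13.0 kcal/mol for the barrier came out 1.3 kcal/mol too high. The end minus the start comes to -0.1 kcal/mol, and the two count as level. Zero-point energy is missing from the electronic energies, while a hydrogen moves in this step.

How far has the alkene turned on its way to the top? At the start the alkene lies across the line from Co4 to H4, and at the transition state it is still partly turned. Where does the hydrogen sit along the way? Co4-H4 goes from 1.47 Å through 1.49 Å in the transition state to 1.74 Å. For Co4-H4 at the saddle point the guess stood at 1.55 Å, 0.06 Å too long. Now we write the new bond on the board. C3-H4 goes from 1.64 Å at the transition state to 1.16 Å after the step. On C3-H4 in the transition structure the forecaster named 1.68 Å, which is 0.04 Å too long. At the transition state the angle Co4-H4-C3 comes to 83°. Next we follow the carbons that stay with the metal. Co4-C5 runs from 2.04 Å at the saddle to 1.96 Å after the step, and before the step C5-C3 is 1.40 Å, at the saddle point 1.42 Å, after the step 1.50 Å. Co4-C2 goes from 1.80 Å before the step to 1.77 Å in the transition state and to 1.75 Å after the step. At the start P6 stands beside H4 on Co4, and at the end it still stands beside H4. What becomes of the old contacts on the metal? At the saddle point Co4-C3 reads 2.07 Å; it is 2.05 Å before the step and 2.20 Å after the step. The drawing omits it, but at the end H4 and C3 are still held by Co4, an agostic contact. The calculation did not choose which carbon ends on cobalt; the drawing set it.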